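`CC(C)/[CH:8]=[S+:9]/[O-:1].C[C:7](C1CC1)=[CH2:3]`

Let's put the structures on the board. One partner is `CC(C)/[CH:8]=[S+:9]/[O-:1]`: C8 carries an isopropyl group and a hydrogen, and it is joined to S9, which carries O1. The other partner is an alkene with a methylene end, C3, and a substituted end, C7. C7 bears a methyl group and the group we vary: cyclopropyl in `[CH2:3]=[C:7](C)C1CC1`, ethoxy in `[CH2:3]=[C:7](C)OCC`. We see that C8-C3 forms and O1-C7 forms, so the product holds a ring of five atoms: C8, C3, C7, O1 and S9. So the varied group sits directly on C7, an atom that gains a bond.

What would one expect from the structures alone? The forecaster reasoned that O1 would be the nucleophilic end of the partner and C8 the electrophilic end. It reasoned that such a partner would react best with a polarized, electron-rich alkene. The forecaster thought that the ethoxy oxygen would donate strongly into the alkene through a lone pair. That donation should make C3 nucleophilic toward C8 and leave C7 ready to accept O1. The forecaster expected the cyclopropyl group to donate as well, but through its bent bonds and much more weakly. It concluded that electronics would decide the matter, and that the ethoxy member should have the lower barrier. The forecaster guessed a size for the gap between the two barriers.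

Barriers are counted from the separated molecules; unless something else is named they are given in electronic energy, in the gas phase, at ωB97M-V/def2-TZVP//B3LYP-D3(BJ)/def2-SVP. The blind forecast that the ethoxy member would have the lower barrier holds: the barrier in electronic energy above the separated molecules at ωB97M-V/def2-TZVP//B3LYP-D3(BJ)/def2-SVP in the gas phase for the ethoxy member, 15.0 kcal/mol, is lower than that for the cyclopropyl member, 16.3 kcal/mol. Now the gap itself, in the calculation: the barrier in electronic energy above the separated molecules at ωB97M-V/def2-TZVP//B3LYP-D3(BJ)/def2-SVP in the gas phase of the ethoxy member lies 1.3 kcal/mol below that of the cyclopropyl member. The blind forecast of 4.0 kcal/mol for the gap by which the ethoxy member would lie below the other, both barriers taken in electronic energy above the separated molecules at ωB97M-V/def2-TZVP//B3LYP-D3(BJ)/def2-SVP in the gas phase, came out 2.7 kcal/mol too large.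

Now we turn to the two transition states. The bond orders are of Wiberg's kind, in the IAO basis and the charges are IAO charges, at B3LYP-D3(BJ)/def2-SVP. We begin at C7, the atom that carries the change. The bond to ask about next is O1-C7. For this bond and its partner C8-C3, we have one statement: at the transition state of the ethoxy member, O1-C7 is less advanced than C8-C3. How evenly do the two forming bonds change? The synchronicity at the transition state of the ethoxy member, 0.54, is smaller than that at the transition state of the cyclopropyl member, 0.75. Now we look at the atoms away from the change. The two members are about the same in the mean share of their change in bond order that the two forming bonds have made, the charge on C8 and the charge on C3, all at the transition state. As for the position on the path, the transition state is early in both members.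

Where does the step end? The reaction energy in electronic energy between the separate, relaxed molecules of the two sides at ωB97M-V/def2-TZVP//B3LYP-D3(BJ)/def2-SVP in the gas phase for the cyclopropyl member, -39.0 kcal/mol, and that for the ethoxy member, -39.3 kcal/mol, are about the same. Then we set the two barriers side by side again: the barrier in electronic energy above the separated molecules at B3LYP-D3(BJ)/def2-SVP in the gas phase for the ethoxy member, 3.1 kcal/mol, is lower than that for the cyclopropyl member, 5.4 kcal/mol.

Now the charges on the atoms of O1-C7. The charge on C7 at the transition state of the cyclopropyl member, 0.11 e, is more negative than that at the transition state of the ethoxy member, 0.27 e. The charge on O1 at the transition state of the ethoxy member, -0.83 e, is more negative than that at the transition state of the cyclopropyl member, -0.77 e. Does the charge on O1 go along with the barrier here?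

In this pair the lower barrier in electronic energy above the separated molecules at ωB97M-V/def2-TZVP//B3LYP-D3(BJ)/def2-SVP in the gas phase goes with the more negative charge on O1 at the transition state.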